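`C[SiH:4](C)[CH2:7][C:2](CC#N)=[O:9]>>C[SiH:4](C)[O:9][C:2](CC#N)=[CH2:7]`

`C[SiH:4](C)[CH2:7][CH:2]=[O:9]>>C[SiH:4](C)[O:9][CH:2]=[CH2:7]`

Read from left to right, both reactions drawn here are of one class: each is a 1,3-shift of a silyl group from carbon to oxygen.

In both reactions a dimethylsilyl group, Si4 with two methyl groups and one hydrogen, is bonded to the methylene carbon C7, and C7 is bonded to the carbonyl carbon C2, which is double-bonded to O9. In both, Si4-O9 forms and Si4-C7 breaks; C7-C2 rises to a double bond and C2-O9 drops to a single bond. The reactant of the cyanomethyl member is a ketone, with a cyanomethyl group on C2; the reactant of the hydrogen member is an aldehyde, with a hydrogen atom on C2. This is the one group that is changed. It stands on C2, the atom between C7 and O9, and C2 itself forms and breaks no bond to silicon. Each product is a silyl enol ether: O9 bears the dimethylsilyl group, and C7 is a terminal methylene.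

Electronic energy and the gas phase hold for every barrier here; no structure is optimised anew for either level: the geometries are those of B3LYP-D3(BJ)/def2-SVP; a gap is called only where it is larger than 1.0 kcal/mol; for either member a barrier is the height above the reactant at its lowest located minimum. At M06-2X/def2-TZVP, the cyanomethyl member has a barrier of 34.7 kcal/mol and the hydrogen member one of 32.4 kcal/mol; between the two lies a gap of 2.3 kcal/mol, the hydrogen member being the lower. The cyanomethyl member's barrier stands at 33.6 kcal/mol and the hydrogen member's at 31.8 kcal/mol at ωB97M-V/def2-TZVP; the hydrogen member's is the lower by 1.8 kcal/mol. Between M06-2X/def2-TZVP and ωB97M-V/def2-TZVP the two barriers move by -1.1 kcal/mol (the cyanomethyl member) and -0.6 kcal/mol (the hydrogen member): the gap (the hydrogen member's barrier less the cyanomethyl member's) goes from -2.3 kcal/mol to -1.8 kcal/mol and so moves by 0.5 kcal/mol. Over 196 counted pairs, made of 185 reactions of this class, barriers move by 0.6 kcal/mol in the median, gaps by 0.2 kcal/mol, each taken without its sign; in eight of ten pairs the gap moves by 0.5 kcal/mol at most; of the 126 pairs whose gap is called at M06-2X/def2-TZVP, the order is kept at ωB97M-V/def2-TZVP by 118, turned round by none and too close to call for 8; this pair is one of those counted. For a further pair of this class, what the gap is at M06-2X/def2-TZVP serves as the estimate at ωB97M-V/def2-TZVP, and 0.5 kcal/mol is what eight of ten keep within; against a gap's 0.2 kcal/mol, a barrier's own median move is 0.6 kcal/mol: twice as much or more; how true either level is lies outside these numbers. For this pair the gap's move is 0.5 kcal/mol: within the 0.5 kcal/mol of eight in ten; the pair's order holds: the hydrogen member has the lower barrier at M06-2X/def2-TZVP and at ωB97M-V/def2-TZVP.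

How often such an estimate holds was counted on some computed cases of the class; for further cases it may hold less often.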